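`C[B:4](C)[C@@H:8]1[CH:3]=[CH:7][CH:5]=[C:2]1c1ccc(F)cc1>>C[B:4](C)[C@:2]1(c2ccc(F)cc2)[CH:8]=[CH:3][CH:7]=[CH:5]1`

`COC(OC)[C:2]1=[CH:5][CH:7]=[CH:3][C@@H:8]1[B:4](C)C>>COC(OC)[C@@:2]1([B:4](C)C)[CH:5]=[CH:7][CH:3]=[CH:8]1`

Each of the two reactions drawn here, read from left to right, is a [1,5]-sigmatropic shift of a boryl group around a cyclopentadiene ring.

The two reactants differ in one group on C2: the 4-fluorophenyl member carries there a benzene ring with fluorine para to the point of attachment, and the dimethoxymethyl member carries a carbon bearing one hydrogen and two methoxy groups. The rest of the drawing is common to both. Each reactant is a cyclopentadiene with a dimethylboryl group, boron B4 with its two methyl groups, on the saturated ring carbon C8, which also bears a hydrogen. C2 is a ring neighbour of C8 and a doubly bonded carbon, its partner being C5. In each reaction B4-C2 forms and B4-C8 breaks, which carries boron from C8 to the adjacent ring carbon. Within the ring, C2-C5 drops to a single bond, C7-C3 drops to a single bond, C8-C3 rises to a double bond and C5-C7 rises to a double bond. The varied group thus stands directly on a reacting atom: C2 is the carbon that receives boron, and the group stays bonded to it throughout. Each product is a cyclopentadiene whose saturated ring carbon is now C2, bearing B4 and the varied group on the same atom, while C8 keeps its hydrogen as a doubly bonded ring carbon.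

Either member's barrier starts from the reactant at its lowest located minimum; both kinds of energy rest on the geometries computed at B3LYP-D3(BJ)/def2-SVP, and the harmonic frequencies are computed there too; the level B3LYP-D3(BJ)/def2-SVP and the gas phase apply to every barrier here; two barriers that lie 1.0 kcal/mol or less apart count as too close to call; for the free energies every molecule counts as an ideal gas at 1 atm and 298.15 K.

In electronic energy the calculation gives 9.6 kcal/mol for the 4-fluorophenyl member and 8.1 kcal/mol for the dimethoxymethyl member; the dimethoxymethyl member's is the lower by 1.5 kcal/mol.

For the 4-fluorophenyl member the barrier in free energy is 10.6 kcal/mol, for the dimethoxymethyl member it is 8.7 kcal/mol, a gap of 1.9 kcal/mol with the dimethoxymethyl member as the lower.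

Going from electronic energy to free energy, the barrier of the 4-fluorophenyl member moves by +1.0 kcal/mol, that of the dimethoxymethyl member by +0.6 kcal/mol; taken as the dimethoxymethyl member's barrier less the 4-fluorophenyl member's, the gap is -1.5 kcal/mol in electronic energy and -1.9 kcal/mol in free energy, a move of 0.4 kcal/mol.

For the 71 pairs counted in this class, which 53 reactions make up, by size, the median move is 0.6 kcal/mol for a barrier and 0.3 kcal/mol for a gap, and eight gaps of ten move by 0.7 kcal/mol or less; where the gap is called in electronic energy, in 45 pairs, the order holds in free energy in 36, turns in none and is too close to call in 9; this pair is among those counted.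

Should a further pair of this class come up, the gap in electronic energy stands for the gap in free energy, give or take 0.7 kcal/mol in eight cases of ten; a single barrier is another matter: its median move, 0.6 kcal/mol, is at least twice the gap's, 0.3 kcal/mol; the 0.7 kcal/mol comes from the spread of the gaps' moves and says nothing of the error of the harmonic treatment.

For this pair the gap's move is 0.4 kcal/mol: within the 0.7 kcal/mol that covers eight cases of ten; the pair's order holds: the dimethoxymethyl member has the lower barrier in electronic energy and in free energy.

How often such an estimate holds was counted on some computed cases of the class; for further cases it may hold less often.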